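How high is the barrier when a pyridine aldehyde meets a ruthenium hydride that also holds an amine hydrogen? The step, with the aldehyde and the ruthenium hydride complex as partners, reads `N#Cc1ccc([CH:3]=[O:1])nc1SCc1c(Cl)cccc1Cl.[RuH:4]<-1<-2<-3<-4<-5<-6(<-[cH]7[cH]1[cH]2[cH]3[cH]4[cH]57)[N](CC[NH2:5]6)S(=O)(=O)C>>N#Cc1ccc([CH2:3][OH:1])nc1SCc1c(Cl)cccc1Cl.[Ru:4]1<-2<-3<-4<-5<-6([NH:5]CC[N]1S(=O)(=O)C)<-[cH]1[cH]2[cH]3[cH]4[cH]5[cH]61`.

The step is a transfer of two hydrogens, one from ruthenium and one from nitrogen, to a carbonyl group. Arrows in the drawing mark ligand atoms that lend electrons to the metal, and arrows from neighbouring carbons stand for one side-on hold. A neural network potential named OrbMol v2 yielded both geometries and energies.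

Read the metal first. The ligands of Ru4 at the start include benzene and a mesylated ethylenediamine. The diamine forms a five-membered ring with Ru4, through N5 and the sulfonylated nitrogen. Ru4 also carries the hydride H4, and N5 holds H5 and one further hydrogen. In the drawing C3-H4 and O1-H5 form while Ru4-H4 and N5-H5 break. On the partner, C3 belongs to a formyl group on the pyridine ring. This group and a thioether flank the ring nitrogen, a nitrile sits on the ring carbon next to the thioether, and the sulfur carries a dichlorobenzyl group. The products are a pyridyl methanol and a ruthenium amido complex in which N5 still holds one hydrogen.

How do the partners lie against each other in the first minimum? At the start and at the end the two drawn molecules lie together as a single complex. The aromatic ring on C3 faces the ring ligand of Ru4, and the opposite arrangement was not computed. Bond lengths at the start and the end are left out, as too few were checked.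

How far has each hydrogen travelled at the saddle point? The hydride still bridges metal and carbon at the saddle point, nearer to carbon, while the proton is on the move. C3-H4 is 1.21 Å at the saddle point, and at the saddle point Ru4-H4 measures 1.96 Å. O1-H5 measures 1.39 Å at the transition state, and at the saddle point N5-H5 is 1.13 Å. O1-C3 comes to 1.32 Å at the transition state, and at the transition state Ru4-N5 measures 2.10 Å. The angle Ru4-H4-C3 is 146° at the saddle point, and the angle N5-H5-O1 measures 165° at the saddle.

Does the passage halt at an intermediate before the second minimum? The path runs through to the alcohol, and it is less sure that no ion pair, with the hydride alone moved, lies on the way behind a saddle point of its own.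

What, then, does the energy profile give? OrbMol v2 imitates ωB97M-V/def2-TZVPD; a small network taught at that level on similar steps corrected the electronic energies. Zero-point energy is not part of the electronic energies, and a hydrogen moves in this step. The scale is gas-phase electronic energy, from the starting form. This step carries a barrier that comes to 9.0 kcal/mol. Only one starting arrangement and conformer of the partners was followed. The step ends 4.7 kcal/mol below its start, and the profile gives 13.7 kcal/mol for the reverse step.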